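`F/[CH:8]=[CH:5]/[CH:3]=[CH:9]\[CH2:1]F`

Each end of the five-carbon chain carries a fluorine. C1 is saturated and bears its fluorine beside two hydrogens, one of them H1, and its neighbour C9 is a doubly bonded carbon. C8 is doubly bonded to C5 and bears the other fluorine and one hydrogen. The reaction as drawn is `F/[CH:8]=[CH:5]/[CH:3]=[CH:9]\[CH2:1]F>>F[CH2:8]/[CH:5]=[CH:3]\[CH:9]=[CH:1]\F`. H1 travels from one end of the chain to the other: H1-C1 breaks and H1-C8 forms. C5-C8 drops to a single bond and C3-C5 rises to a double bond; C9-C3 drops to a single bond and C1-C9 rises to a double bond. The step drawn here, read from left to right, is a [1,5]-sigmatropic hydrogen shift. The molecules on the two sides of this step are the same, though atoms have changed places: the step is degenerate.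

The forecaster reasoned that a thermoneutral, symmetric profile would place the transition state at the midpoint of the path, with H1 roughly equidistant from C1 and C8. Breaking and forming should then run in concert, with neither bond running ahead of the other. The path should pass in a single stage through one symmetric saddle point. The forecaster judged that fluorine on both termini would leave the barrier of the unsubstituted chain largely intact. One fluorine should weaken the breaking carbon-hydrogen bond slightly and should destabilize the vinylic carbon somewhat, while the other fluorine would do the opposite at the receiving end. The two effects were expected to roughly cancel.

Two conventions apply from here on. Energies are given in electronic energy at B3LYP-D3(BJ)/def2-SVP in the gas phase and a barrier is counted from the minimum at the reactant end of the path, unless something else is named. Likewise, by bond order is meant the Wiberg bond order in the IAO basis, by charge the IAO charge.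

The bonds to look at on the climb are H1-C1 and H1-C8: once 1% of the stretch of the path in which the bonds change lies behind, the electronic energy at B3LYP-D3(BJ)/def2-SVP in the gas phase has come to 13.4 kcal/mol above the minimum at the reactant end of the path; H1-C8 measures 1.97 Å (bond order 0.05), H1-C1 measures 1.11 Å (0.88). Where does the transition state lie? The transition state is reached at 50% of the stretch of the path in which the bonds change. The blind forecast that the transition state would be central holds: at the transition state the two forming and breaking bonds stand, on average, at 50% of their change in bond order; under 40% counts as early and over 60% as late, so it is central; the per cent of the stretch measures something else, the place on the way. How do H1-C1 and H1-C8 compare at that point? At the transition state, H1-C1 and H1-C8 are about equally far along. Where does each bond reach half of its change? H1-C1 reaches half of its change at 49% of the stretch of the path in which the bonds change, and H1-C8 reaches half of its change at 51% of that stretch. The blind forecast that the two bonds would change together along the path is left without a verdict here.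

How high is the saddle point? The calculation gives a 34.3 kcal/mol barrier in electronic energy above the minimum at the reactant end of the path at ωB97M-V/def2-TZVP//B3LYP-D3(BJ)/def2-SVP in the gas phase. The path itself carries a 30.0 kcal/mol barrier in electronic energy above the minimum at the reactant end of the path at B3LYP-D3(BJ)/def2-SVP in the gas phase. The blind forecast of 33.0 kcal/mol for the barrier in electronic energy above the minimum at the reactant end of the path at B3LYP-D3(BJ)/def2-SVP in the gas phase turned out 3.0 kcal/mol too high.

Then attention returns to H1-C8 and H1-C1: once 74% of the stretch of the path in which the bonds change lies behind, the electronic energy at B3LYP-D3(BJ)/def2-SVP in the gas phase has come to 20.6 kcal/mol above the minimum at the reactant end of the path; H1-C8 measures 1.15 Å (bond order 0.79), H1-C1 measures 1.76 Å (0.13). At 74% of that stretch the path is not yet at its end: the energy there lies 20.6 kcal/mol above the minimum at the product end of the path. The step as a whole comes out with a reaction energy of 0.0 kcal/mol in electronic energy between the minima at the two ends of the path at B3LYP-D3(BJ)/def2-SVP in the gas phase. The blind forecast that the path would run in one stage holds: the path runs in one stage.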